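Nothing here is taken on trust. Start at the reactant end of the path and read only what is drawn: `C[N-:9][N+:5]#[C:6]C(F)(F)F.C[C:3](c1ccoc1)=[O:2]>>C[N:9]1[N:5]=[C:6](C(F)(F)F)[O:2][C@@:3]1(C)c1ccoc1`. As drawn, from left to right, this step is a 1,3-dipolar cycloaddition of a nitrile imine to a carbonyl group.

On the left stands a chain of three atoms, N9, N5 and C6. N9 carries a methyl group and the formal negative charge. N5 carries the formal positive charge and is joined to C6 by a triple bond, and C6 bears the trifluoromethyl group. The second molecule has its reacting atoms in one double bond, O2 to C3, and C3 also holds a methyl group and a five-membered ring with one oxygen atom in it. The labels on the right pair the atoms: C6 goes with O2, and N9 goes with C3. Two bonds form, C6-O2 and N9-C3, and they close a five-membered ring of N9, N5, C6, O2 and C3. In that ring O2-C3 drops to a single bond, C6-N5 is drawn double, and both formal charges are gone. The trifluoromethyl group stays on C6, and the methyl group stays on N9.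

Any number needs its terms fixed first. Energies are given in electronic energy at B3LYP-D3(BJ)/def2-SVP in the gas phase, unless something else is named, and a barrier is counted from the complex of the two partners. By bond order is meant the Wiberg bond order in the IAO basis.

A sceptic starts from distances between the atoms that the drawing pairs. How far apart are C6 and O2, and N9 and C3, at the opening point of the stretch in which the bonds change? At 1% of the stretch of the path in which the bonds change the electronic energy at B3LYP-D3(BJ)/def2-SVP in the gas phase is 7.7 kcal/mol above the complex of the two partners, with C6-O2 at 2.38 Å (bond order 0.06), N9-C3 at 2.60 Å (0.05).

Along the path the bonds change in one stage. Where on that stretch does the transition state lie? The transition state lies at 35% of the stretch of the path in which the bonds change. And how high does it stand? The climb comes out as a barrier in electronic energy above the complex of the two partners at B3LYP-D3(BJ)/def2-SVP in the gas phase that comes to 13.4 kcal/mol, beside a barrier in electronic energy above the complex of the two partners at ωB97M-V/def2-TZVP//B3LYP-D3(BJ)/def2-SVP in the gas phase that comes to 15.3 kcal/mol. How far have the two forming bonds gone by then? The two forming bonds have made 26% of their change in bond order at the transition state, on average: by that measure (under 40% early, over 60% late) it is early; where it lies on the way, in per cent of the stretch, is another measure.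

Further along the stretch, how long are C6-O2 and N9-C3, and what bond orders do they carry? At 50% of the stretch of the path in which the bonds change the electronic energy at B3LYP-D3(BJ)/def2-SVP in the gas phase is 9.7 kcal/mol above the complex of the two partners, with C6-O2 at 1.70 Å (bond order 0.60), N9-C3 at 2.23 Å (0.34). The point at 50% of that stretch is not the path's end: its energy stands 49.2 kcal/mol above the minimum at the product end of the path. The calculation gives a -39.5 kcal/mol reaction energy in electronic energy between the minima at the two ends of the path at B3LYP-D3(BJ)/def2-SVP in the gas phase. B3LYP-D3(BJ)/def2-SVP puts this step's reaction energy too high: on the same geometries ωB97M-V/def2-TZVP gives -48.6 kcal/mol.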